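Notes on one step, for later. The forecaster had the structures, the bonds that change, the level and the medium, and it had no number from the calculation.

The step as drawn: `FC(F)(F)c1ccc([CH2:5][C:7](=[O:4])[N-:2][Cl:6])cc1>>FC(F)(F)c1ccc([CH2:5][N:2]=[C:7]=[O:4])cc1.[Cl-:6]`. The step drawn here, read from left to right, is a Hofmann rearrangement of an N-haloamide anion to an isocyanate and a halide ion.

Reading the left side: C5 is a methylene carbon between C7 and a benzene ring, and the ring bears a trifluoromethyl group para to it. C7 carries O4 as a carbonyl and is joined to N2, which bears Cl6 and the formal negative charge. On the right, C5 sits on N2, C7 links N2 and O4 in the isocyanate, and Cl6 has left as chloride. So C5-N2 forms, while C5-C7 and N2-Cl6 break. The atoms O4, C7 and N2 stay bonded in sequence on both sides, and the ring and the trifluoromethyl group stay untouched by the drawn changes.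

The forecaster reasoned that the electron-poor ring would raise the barrier slightly. It thought that the continuum would solvate the departing chloride and lower the barrier. Then it guessed a figure for the barrier. For the geometry, the forecaster pictured C5 bridging C7 and N2. C5-C7 should be stretched but still clearly bonding, and C5-N2 should be partly formed. It guessed a length for each of the two. The forecaster concluded that the transition state should be central overall, with the breaking bonds partly advanced and the product geometry still distant.

Now the calculation. The path crosses a saddle point with a single imaginary frequency of 463i cm-1. The forming bond comes up for inspection at once: the path ends with C5-N2 measuring 1.45 Å at the product end of the path. Back at the saddle point stands C5-N2 measuring 2.11 Å at the transition state; the forecast of 2.00 Å for C5-N2 is 0.11 Å shorter than the calculated value and counts as a hit.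

On the C7 side, the path sets out from C5-C7 measuring 1.55 Å at the reactant end of the path and reaches C5-C7 measuring 1.76 Å at the transition state. The forecast of 1.90 Å for C5-C7 is 0.14 Å longer than the calculated value and counts as a hit. On the chlorine side, the stretch runs from N2-Cl6 measuring 1.82 Å at the reactant end of the path to N2-Cl6 measuring 2.44 Å at the transition state.

Next, the energy. Unless something else is named, an energy here is an electronic energy at ωB97M-V/def2-TZVP on geometries from B3LYP-D3(BJ)/ma-def2-SVP (with p functions on hydrogen) in a conductor-like polarizable continuum model of water, and a barrier is counted from the minimum at the reactant end of the path; the geometries were optimised in that medium too. Across the whole step the calculation arrives at a reaction energy in electronic energy between the minima at the two ends of the path at ωB97M-V/def2-TZVP//B3LYP-D3(BJ)/ma-def2-SVP (with p functions on hydrogen) in a conductor-like polarizable continuum model of water that comes to -35.4 kcal/mol. The climb itself comes next. With the saddle point and the minima on both sides kept as optimised at B3LYP-D3(BJ)/ma-def2-SVP (with p functions on hydrogen), the barrier in electronic energy above the minimum at the reactant end of the path in a conductor-like polarizable continuum model of water comes to 14.7 kcal/mol at B3LYP-D3(BJ)/ma-def2-SVP (with p functions on hydrogen), 15.9 kcal/mol at B3LYP-D3(BJ)/def2-TZVP, 20.1 kcal/mol at PBE0-D3(BJ)/def2-TZVP, 21.3 kcal/mol at ωB97X-D/def2-TZVP and 22.1 kcal/mol at ωB97M-V/def2-TZVP. The blind forecast of 22.0 kcal/mol for the barrier in electronic energy above the minimum at the reactant end of the path at ωB97M-V/def2-TZVP//B3LYP-D3(BJ)/ma-def2-SVP (with p functions on hydrogen) in a conductor-like polarizable continuum model of water lies 0.1 kcal/mol under the calculated value and counts as a hit.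

That leaves the look of the saddle point. The bond orders are of Wiberg's kind, in the IAO basis and the charges are IAO charges, at B3LYP-D3(BJ)/ma-def2-SVP (with p functions on hydrogen). The three bonds under watch appear as C5-N2 with a bond order of 0.26 at the transition state, C5-C7 with a bond order of 0.54 and N2-Cl6 with a bond order of 0.31. Alongside them stand C7-N2 with a bond order of 1.74 and O4-C7 with a bond order of 1.61. On the chlorine, the charges run from Cl6 with a charge of -0.14 e at the reactant end of the path to Cl6 with a charge of -0.72 e at the transition state. On the nitrogen, the same comparison gives N2 with a charge of -0.54 e at the reactant end of the path and N2 with a charge of -0.34 e at the transition state.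

How far has each bond come? C5-N2 has made 25% of its change in bond order. C5-C7 has made 41% of its change in bond order. For the leaving group, N2-Cl6 has made 66% of its change in bond order, and N2-Cl6 is further along than C5-C7 at the transition state. On average the three forming and breaking bonds stand at 44% of their change in bond order at the transition state. Along the path the bonds change in one stage. The blind forecast that the transition state would be central holds: the saddle point is central.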